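`O=C1CC[N+:4](=[CH2:3])[N-:2]1.CC[C:9]#[C:1]C>>CC[C:9]1=[C:1](C)[N:2]2C(=O)CC[N:4]2[CH2:3]1`

`O=C1CC[N+:4](=[CH2:3])[N-:2]1.CO[C:9]#[C:1]C>>CO[C:9]1=[C:1](C)[N:2]2C(=O)CC[N:4]2[CH2:3]1`

As drawn, from left to right, either reaction is a 1,3-dipolar cycloaddition of an azomethine imine to an alkyne.

One change separates the two: the ethyl member has an ethyl group on C9 of the alkyne, and the methoxy member has a methoxy group there, joined to C9 through its oxygen. C9 is itself a reacting atom, and the changed group sits directly on it, on an atom that gains a bond. The other alkyne carbon, C1, carries a methyl group in both members. Both members also share the azomethine imine: a five-membered ring of two nitrogens, two methylene groups and a carbonyl carbon, with an exocyclic methylene group on one nitrogen. In the drawing, N4 carries the positive charge and is double-bonded to the methylene carbon C3. N2 carries the negative charge and is bonded to N4 and to the carbonyl carbon. Two bonds form, C3-C9 and N2-C1. C3-N4 drops to a single bond, and C9-C1 drops to a double bond. Each product is a bicycle of two five-membered rings fused along the nitrogen-nitrogen bond. Its group stays on C9, now a ring alkene carbon bonded to C3 and C1.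

No lower barrier is named where the two lie within 1.0 kcal/mol; the kind of energy and the medium stay the same throughout: electronic energy, in the gas phase; the two barriers have the same kind of zero: the separated molecules; the geometries come from B3LYP-D3(BJ)/def2-SVP for both levels. At B3LYP-D3(BJ)/def2-SVP the barrier is 6.1 kcal/mol for the ethyl member and 4.7 kcal/mol for the methoxy member; the gap is 1.4 kcal/mol, and the lower barrier is the methoxy member's. The ethyl member's barrier stands at 10.5 kcal/mol and the methoxy member's at 8.8 kcal/mol at B3LYP-D3(BJ)/def2-TZVP; the gap is 1.7 kcal/mol, and the lower barrier is the methoxy member's. Going from B3LYP-D3(BJ)/def2-SVP to B3LYP-D3(BJ)/def2-TZVP, the barrier of the ethyl member moves by +4.4 kcal/mol, that of the methoxy member by +4.1 kcal/mol; the gap, the methoxy member's barrier less the ethyl member's, goes from -1.4 kcal/mol to -1.7 kcal/mol: a move of 0.3 kcal/mol. Over 99 counted pairs, made of 121 reactions of this class, a single barrier moves by a median of 3.6 kcal/mol, the gap of a pair by a median of 0.2 kcal/mol, signs left aside; eight of ten gaps stay within 0.7 kcal/mol; the order that is called at B3LYP-D3(BJ)/def2-SVP, in 71 pairs, stands at B3LYP-D3(BJ)/def2-TZVP in 65, is turned round in 1 and is too close to call in 5; the count takes in this pair too. With a further pair of the class in view, what the gap is at B3LYP-D3(BJ)/def2-SVP serves as the estimate at B3LYP-D3(BJ)/def2-TZVP, and eight of ten stay within 0.7 kcal/mol of that; against a gap's 0.2 kcal/mol, a barrier's own median move is 3.6 kcal/mol: twice as much or more; these numbers leave aside how near either level comes to the truth. Here the gap moves by 0.3 kcal/mol, which is within the allowance of 0.7 kcal/mol; the pair's order holds: the methoxy member has the lower barrier at B3LYP-D3(BJ)/def2-SVP and at B3LYP-D3(BJ)/def2-TZVP.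

How often such an estimate holds was counted on some computed cases of the class; for further cases it may hold less often.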